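The question asks us to follow the step `C[Si](C)(C)[N:3]=[N+:7]=[N-:5].O=C(C(F)(F)F)[CH:2]=[CH2:8]>>C[Si](C)(C)[N:3]1[N:7]=[N:5][C@H:2](C(=O)C(F)(F)F)[CH2:8]1` from its reactant end to its product end and to say where its transition state lies and how high it stands.

Two bonds have to be made, N3-C8 and N5-C2. No atom leaves either molecule: what gives way is bond order, as N3-N7 drops to a single bond and C8-C2 drops to a single bond, while N7-N5 is drawn double on both sides. The step drawn here, read from left to right, is a 1,3-dipolar cycloaddition of an azide to an alkene.

On the left, N3 carries the silicon atom with its three methyl groups, N7 stands in the middle of the chain of three nitrogen atoms, and N5 is the free terminus of that chain. In the other molecule, C8 is the methylene end of the double bond, and C2 carries the carbonyl group with its trifluoromethyl group. N3 joins C8 and N5 joins C2, so a ring closes. The ring in the drawn product has five atoms. At the transition state the reacting atoms form a ring of five atoms, and the shape is s-cis: the non-reacting carbonyl group on C2 has its oxygen on the same side of its bond to C2 as the double bond C8-C2.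

The structures leave three matters open: the place of the transition state on the path, its height, and the share of the bond change done when it is reached. All three take numbers from the calculation, and their terms come now. Here, by bond order is meant the Wiberg bond order in the IAO basis. Unless something else is named, an energy here is an electronic energy at B3LYP-D3(BJ)/def2-SVP in the gas phase and a barrier is counted from the complex of the two partners.

Where on the path does the transition state lie? In the calculation, the transition state lies at 46% of the stretch of the path in which the bonds change. At this computed saddle point, the bonds to read are N3-C8 and N5-C2: 46% of the way along the stretch of the path in which the bonds change, the electronic energy at B3LYP-D3(BJ)/def2-SVP in the gas phase lies 18.7 kcal/mol above the complex of the two partners; N3-C8 measures 1.90 Å (bond order 0.50), N5-C2 measures 2.35 Å (0.27).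

How high is the transition state? The climb comes out as a barrier of 18.7 kcal/mol at B3LYP-D3(BJ)/def2-SVP in the gas phase, in electronic energy, above the complex of the two partners. Beside it stands a barrier of 20.9 kcal/mol at ωB97M-V/def2-TZVP//B3LYP-D3(BJ)/def2-SVP in the gas phase, in electronic energy, above the complex of the two partners.

How much of the bond change is done at the transition state? By the computed bond orders, the two forming bonds have made 39% of their change in bond order at the transition state, on average: by that measure (under 40% early, over 60% late) it is early; where it lies on the way, in per cent of the stretch, is another measure. The path runs in one stage.

Toward the product side of the computed path, N3-C8 and N5-C2 are again the bonds to look at: 96% of the way along the stretch of the path in which the bonds change, the electronic energy at B3LYP-D3(BJ)/def2-SVP in the gas phase lies 3.3 kcal/mol below the complex of the two partners; N3-C8 measures 1.50 Å (bond order 0.94), N5-C2 measures 1.68 Å (0.84). At 96% of that stretch the path is not yet at its end: the energy there lies 5.2 kcal/mol above the minimum at the product end of the path. The step as a whole has a -8.5 kcal/mol reaction energy at B3LYP-D3(BJ)/def2-SVP in the gas phase, in electronic energy, between the minima at the two ends of the path.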